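In `Fc1ccccc1[C:9]#[N+:5][S-:1].C[C:4]#[C:8]Br>>C[c:4]1[c:9](-c2ccccc2F)[n:5][s:1][c:8]1Br`, a fluorinated phenyl ring sits on C9, a methyl group on C4 and a bromine atom on C8, while N5 and S1 carry no substituent. As drawn, from left to right, this step is a 1,3-dipolar cycloaddition of a nitrile sulfide to an alkyne. The nitrile sulfide `Fc1ccccc1[C:9]#[N+:5][S-:1]` holds a chain of three atoms, C9, N5 and S1. C9 is joined to N5 by a triple bond, and N5 is joined to S1 by a single bond. The formal positive charge stands on N5 and the formal negative charge on S1. C9 is the carbon end of this chain and S1 its sulfur end. The phenyl ring is bonded to C9 through one ring carbon, and the fluorine atom stands on the neighbouring ring carbon. The alkyne `C[C:4]#[C:8]Br` holds a triple bond between C4 and C8 and is uncharged as drawn. C4 bears the methyl group and C8 bears the bromine atom. Each molecule brings two reacting end atoms: C9 and S1 from the nitrile sulfide, C4 and C8 from the alkyne. The pairing in this step joins C9 to the methyl-bearing C4 and S1 to the bromine-bearing C8. Two bonds form, C9-C4 and S1-C8, and no bond breaks. C9-N5 is drawn as a triple bond on the left and as a ring bond on the right, and the same holds for C4-C8. The product `C[c:4]1[c:9](-c2ccccc2F)[n:5][s:1][c:8]1Br` holds a new five-membered ring of three carbons, one nitrogen and one sulfur, and it is drawn with no formal charges. In this ring C9 bears the fluorinated phenyl ring, C4 the methyl group and C8 the bromine atom, and S1 stands between N5 and C8. Counted from the separated molecules; in this class two molecules meet at the saddle point; all at B3LYP-D3(BJ)/def2-SVP, geometries and harmonic frequencies too, as ideal gases at 298.15 K and 1 atm each. Added here are the changes in zero-point energy and thermal enthalpy and the entropy term, which is minus the temperature times the change in entropy. In electronic energy 10.5 kcal/mol, in free energy 22.7 kcal/mol: this reaction's correction comes to +12.2 kcal/mol. The entropy term alone comes to +11.8 kcal/mol: at the saddle point two molecules move as one unit, and free motion has turned into vibration. In the 337 reactions counted for this class the median correction is +12.0 kcal/mol, four in five from +10.6 kcal/mol to +13.8 kcal/mol; here it lies inside that range. A margin of 1.8 kcal/mol around the electronic barrier plus 12.0 kcal/mol took in at least four in five of these reactions: keep it for a further reaction. This reaction's own sum, 22.5 kcal/mol, misses the computed 22.7 kcal/mol by 0.2 kcal/mol: inside the margin.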